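How do these two ketenes end up as one four-membered ring, and which bonds should I watch on the way?

Good question, so let us start at the reactant end of the path and simply read the two molecules. One partner is `[O:6]=[C:8]=CF`, a ketene with a fluorine on its outer carbon; its central carbon is C8 and its oxygen is O6. The other partner is `CC[C:1](C)=[C:5]=O`. Here C1 carries an ethyl group and a methyl group and is double-bonded to C5, the central carbon of this ketene.

Now put the other end of the reaction beside them, the product as drawn, `CC[C@@]1(C)C(=O)O/C1=C\F`.

As drawn, from left to right, this step is a [2+2] cycloaddition of two ketenes to a 4-alkylidene beta-lactone (the diketene type).

The product has a four-membered ring. Its ring atoms are C1, C8, O6 and C5. Two new bonds close that ring: C1-C8 forms, joining the carbon with the ethyl and methyl groups to the central carbon of the fluorinated ketene, and C5-O6 forms, joining the central carbon of the other ketene to the oxygen of the fluorinated one. Two double bonds of the reactants change as well: C1-C5 drops to a single bond, and C8-O6 drops to a single bond. In the drawing, C5 keeps a double bond to its own oxygen, and C8 keeps a double bond to the carbon that bears the fluorine, which now stands outside the ring.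

That leaves three things open. Where along the path does the transition state lie? How high is the barrier? And do C1-C8 and C5-O6 change together or one after the other?

For the numbers from here on, the level is B3LYP-D3(BJ)/def2-SVP in the gas phase and the energies are given in electronic energy, unless something else is named; a barrier is counted from the complex of the two partners. By bond order is meant the Wiberg bond order in the IAO basis, by charge the IAO charge.

Let us stop on the climb and look at the two pairs of atoms that have to bond, C1 with C8 and C5 with O6. 25% into the stretch of the path in which the bonds change, the electronic energy at B3LYP-D3(BJ)/def2-SVP in the gas phase stands at 7.6 kcal/mol above the complex of the two partners; C1-C8 is 2.00 Å long (bond order 0.36), C5-O6 is 2.85 Å long (0.06).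

Next, go to the top of the climb. Where on the path is that top? The transition state lies at 51% of the stretch of the path in which the bonds change. Judged by how far the bond changes have come, the transition state is central.

How high is that top? For the height, the calculation finds a barrier in electronic energy above the complex of the two partners at B3LYP-D3(BJ)/def2-SVP in the gas phase that comes to 10.0 kcal/mol. Beside that height comes a barrier in electronic energy above the complex of the two partners at ωB97M-V/def2-TZVP//B3LYP-D3(BJ)/def2-SVP in the gas phase that comes to 9.4 kcal/mol.

Now to the sequence of the two new bonds. Along the path C5-O6 lags behind C1-C8. Take each bond in turn. C1-C8 reaches half of its change at 31% of the stretch of the path in which the bonds change. C5-O6 reaches half of its change at 76% of that stretch.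

Is there a minimum on the way between those two changes? The path runs in two stages through a single transition state, with no minimum between them.

Then look at the same two pairs of atoms again, at the close of the stretch, with all four ring atoms in view. 100% into the stretch of the path in which the bonds change, the electronic energy at B3LYP-D3(BJ)/def2-SVP in the gas phase stands at 22.4 kcal/mol below the complex of the two partners; C1-C8 is 1.51 Å long (bond order 0.95), C5-O6 is 1.43 Å long (0.92).

The point at 100% of that stretch is not the path's end: its energy stands 15.4 kcal/mol above the minimum at the product end of the path. The step as a whole has a reaction energy in electronic energy between the minima at the two ends of the path at B3LYP-D3(BJ)/def2-SVP in the gas phase that comes to -37.8 kcal/mol.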